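`C/[C:4](=[N:9]\O)[C:1](C)(N)[OH:5]`

The bonds change in a ring of four atoms at the saddle point: C1, O5, C4 and N9. In the reactant `C/[C:4](=[N:9]\O)[C:1](C)(N)[OH:5]` the hydroxyl oxygen O5 stands on C1, which also carries a methyl and an amino group. Next to it sits C4, drawn with a double bond to N9, and N9 bears a hydroxyl group of its own.

What has to happen to reach `C[C:4]1([OH:5])[N:9](O)[C:1]1(C)N`? The hydroxyl group moves across: C1-O5 breaks and C4-O5 forms. C1-N9 forms as well, and C4-N9 drops to a single bond. The product as drawn holds a ring of three atoms, built from the two carbons and the nitrogen.

Where do the structures come from? The saddle point and the minima on both sides of it were optimised at B3LYP-D3(BJ)/def2-SVP in the gas phase. Every other level named below is a single point on those structures.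

How is the energy counted? Throughout, energies are given in electronic energy at B3LYP-D3(BJ)/def2-SVP in the gas phase, unless something else is named, and a barrier is counted from the minimum at the reactant end of the path.

What is open, then? How far does the barrier of this step differ from one level to another? What does the dispersion term contribute? And what does the step cost at each level?

The dispersion term comes before the other levels. In the calculation, at B3LYP-D3(BJ)/def2-SVP, in electronic energy, the D3(BJ) dispersion term moves the barrier, counted from the minimum at the reactant end of the path, by 0.1 kcal/mol, which counts as about the same.

Next comes the change to a different level with a different basis set. Set against B3LYP-D3(BJ)/def2-SVP, M06-2X/def2-TZVP//B3LYP-D3(BJ)/def2-SVP raises the barrier, counted from the minimum at the reactant end of the path, by 5.3 kcal/mol, both in electronic energy in the gas phase.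

One shift remains to be told. Set against B3LYP-D3(BJ)/def2-SVP, ωB97M-V/def2-TZVP//B3LYP-D3(BJ)/def2-SVP raises the barrier, counted from the minimum at the reactant end of the path, by 2.7 kcal/mol, both in electronic energy in the gas phase.

Now the barriers themselves, for this one saddle point. Keeping the structures of the saddle point and of the minima on both sides as B3LYP-D3(BJ)/def2-SVP gave them, the barrier in electronic energy above the minimum at the reactant end of the path in the gas phase is 55.0 kcal/mol at B3LYP-D3(BJ)/def2-SVP, 55.0 kcal/mol at B3LYP/def2-SVP, 60.2 kcal/mol at M06-2X/def2-TZVP and 57.7 kcal/mol at ωB97M-V/def2-TZVP.

What of the product side? At the level of the geometries the calculation finds a reaction energy of 22.5 kcal/mol in electronic energy between the minima at the two ends of the path at B3LYP-D3(BJ)/def2-SVP in the gas phase. With the dispersion term left out there is a reaction energy of 22.3 kcal/mol in electronic energy between the minima at the two ends of the path at B3LYP/def2-SVP//B3LYP-D3(BJ)/def2-SVP in the gas phase. The third level yields a reaction energy of 20.4 kcal/mol in electronic energy between the minima at the two ends of the path at M06-2X/def2-TZVP//B3LYP-D3(BJ)/def2-SVP in the gas phase. The fourth level has a reaction energy of 21.6 kcal/mol in electronic energy between the minima at the two ends of the path at ωB97M-V/def2-TZVP//B3LYP-D3(BJ)/def2-SVP in the gas phase.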